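The ring of atoms in which the bonds change can be traced in the reaction as drawn: `[CH2:9]=[N+:4]=[N-:8].C[C:1]1=[CH:3]C1>>C[C@:1]12C[C@H:3]1[N:8]=[N:4][CH2:9]2`. As drawn, from left to right, this step is a 1,3-dipolar cycloaddition of a diazo compound to an alkene.

Two molecules stand on the left. Diazomethane is a chain of three heavy atoms. C9, a methylene carbon with two hydrogens, is doubly bonded to N4, which carries the formal positive charge. N4 is doubly bonded to N8, the terminal nitrogen, which carries the formal negative charge and bears no further group. Methylcyclopropene is a three-membered ring of carbons. C1 and C3 are its two alkene carbons, joined by the double bond, and the third ring atom is an unlabelled methylene bonded to each of them. C1 bears the methyl group; C3 bears one hydrogen. Each alkene carbon therefore has the ring methylene as a neighbour, and the methyl group on C1 is what tells the two apart.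

At the saddle point the reacting atoms form a ring of five atoms, running C9, N4, N8, C3, C1 and back to C9. Two bonds form, and each joins one end of the diazo chain to one alkene carbon. C9-C1 forms between the methylene carbon and the carbon that bears the methyl group. N8-C3 forms between the terminal nitrogen and the carbon that bears the hydrogen. As drawn, no bond breaks. C9-N4 drops to a single bond, and C1-C3 drops to a single bond. N4 and N8 are joined by a double bond on both sides of the arrow, and the product carries neither formal charge.

In the product C1 is bonded to four carbons: its methyl group, C3, C9 and the ring methylene. C3 is bonded to C1, N8, the ring methylene and its hydrogen. C9 keeps its two hydrogens and links C1 to N4. The three-membered ring of the cyclopropene is still present in the product, with C1 and C3 among its atoms, and the new ring through N4 and N8 shares these two carbons with it.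

Counted from the complex of the two partners, the energies are electronic, at B3LYP-D3(BJ)/def2-SVP in the gas phase; how far a bond has come is measured by the share made of its change in Wiberg bond order from end to end of the path. The barrier comes to 12.7 kcal/mol, the reaction energy to -53.2 kcal/mol. The saddle point in numbers: C9-C1 2.28 Å (bond order 0.29) and N8-C3 2.41 Å (bond order 0.23). 25%: so far, on the mean, the two forming bonds have come at the saddle point; over 657 steps of the class, computed alike, the median is 34%, and the middle eight tenths run from 27% to 39%: this step lies under the lower end of that span. These steps split at their median reaction energy, -23.3 kcal/mol: the more downhill half has its saddle points at a median of 32%, the other half at 37%: in this class the bonds have come less far at the saddle points of the more downhill steps; this step is of the more downhill half. Beside two other classes computed alike, from the most downhill on, each with its median reaction energy and the median of how far the bonds have come at its saddle points: a 1,3-dipolar cycloaddition of a diazo compound to an alkyne, 233 steps: -44.0 kcal/mol, 27%; this step's class, 657 steps: -23.3 kcal/mol, 34%; a 1,3-dipolar cycloaddition of nitrous oxide to an alkene, 71 steps: +0.9 kcal/mol, 42%. Within 7 points of the median of this step's class: there lie eight of ten or more of its steps, and so much a next step of the class has to allow for; less far the more downhill that next step is. At the more reliable ωB97M-V/def2-TZVP the median reaction energy for this step's class would be about -31 kcal/mol in place of -23.3 kcal/mol. At ωB97M-V/def2-TZVP the median reaction energy for the 1,3-dipolar cycloaddition of nitrous oxide to an alkene would be about -5 kcal/mol in place of +0.9 kcal/mol, so over half of the steps counted for it are downhill, not uphill.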